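Bonds to make and break in `C[C:7]#[N+:2][N-:1]/[C:5](C)=[N:8]/c1cccc([N+](=O)[O-])c1>>C[c:7]1[n:2][n:1][c:5](C)[n:8]1-c1cccc([N+](=O)[O-])c1`: one to make, C7-N8, and none to break. Nothing else forms or breaks outright; the other changes on the list are changes of bond order.

Walking along the open chain of the reactant, for my own later reference. C7 carries a methyl group and is triple-bonded to N2. N2 bears the positive formal charge and is joined to N1, which bears the negative one. N1 is singly bonded to C5. C5 carries the second methyl group and is double-bonded to N8. N8 carries the nitrophenyl group, whose nitro group stands meta to the point of attachment. So C7 sits at one end of the chain and N8 at the other, and joining those ends closes a ring.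

The product `Cc1nnc(C)n1-c1cccc([N+](=O)[O-])c1` is a triazole: a five-membered ring of three nitrogens and two carbons, with a methyl group on each carbon and the nitrophenyl group on the nitrogen between those carbons.

Now the bookkeeping, atom by atom, with the ring written in its usual double-bond form. C7 trades one bond of its triple link to N2 for the new link to N8. C5 keeps its methyl group and swaps its double-bond partner from N8 to N1. N8 ends up singly bonded to both ring carbons and keeps its aryl group. The formal charges on N2 and N1 are gone in the product, which bears them on the nitro group alone. Both methyl groups and the nitrophenyl group come through with their own bonds untouched.

How high is the saddle point between the open chain and the ring?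

Energies are electronic, at B3LYP-D3(BJ)/def2-SVP; the barrier is counted from the minimum at the reactant end of the path; each number in a solvent rests on single points at the gas-phase geometries and is set against the gas phase; 0.5 kcal/mol or less counts as about the same. The calculation gives the ring closure a barrier of 5.5 kcal/mol in the gas phase. In the conductor-like model acetonitrile raises the barrier by 0.8 kcal/mol and toluene raises it by 0.4 kcal/mol: the second counts as about the same as in the gas phase. In SMD acetonitrile raises the barrier by 0.9 kcal/mol and toluene raises it by 0.6 kcal/mol. Which of the two continuum models is used, the conductor-like one or SMD, moves the barrier by no more than 0.5 kcal/mol for either solvent. By charge is meant the IAO charge. C7 and C5 are the carbons that carry the methyl groups, N2 and N1 the linked nitrogens, and N8 the nitrogen that carries the nitrophenyl group; at these atoms C7-N8 forms, N1-C5 rises to a double bond, C7-N2 drops to a double bond and C5-N8 drops to a single bond. Signs aside, the labelled atoms bear about as much charge at the transition state as at the reactant end of the path. Of every 100 steps computed alike whose labelled atoms bear about as much charge, signs aside, at the transition state, acetonitrile in the conductor-like model lowers the barrier in 46, leaves it about the same in 36 and raises it in 18: this step is one of the 18 with the higher barrier; in SMD acetonitrile raises this step's barrier.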